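The structure is `O=S(=O)(c1ccc(Br)cc1)[N:6]1[CH2:2][CH2:5][CH:3]([C:1](=O)N2CCC(c3ccncc3)CC2)[CH2:7][CH2:4]1`. At the far end lies a pyridine ring, bonded through the carbon opposite its nitrogen to a piperidine ring at that ring's carbon opposite its own nitrogen. This piperidine nitrogen belongs to an amide, whose carbonyl carbon is C1. C1 is attached to C3, and C3 is a member of the moving part, another piperidine ring that runs C3-C5-C2-N6-C4-C7 and returns to C3. C2, C4, C5 and C7 are plain methylene groups, and C3 holds the sole carbon substituent of this ring. Across the ring from C3, N6 carries a sulfonyl group, whose sulfur holds doubly bonded oxygens and a phenyl ring with a bromine opposite the point of attachment. The amide, the far rings and the sulfonyl group lie outside the moving atoms and ride on C3 and N6. Behind both geometries and energies stands the neural network potential OrbMol v2. The drawing fixes the connections and leaves the shape open. Which position does C1 take on C3? What form does the ring reach when it leaves its starting shape? How deep does the puckering run along the way, and how does the sulfonyl-bearing nitrogen N6 respond? What does the step cost in energy? The step is a piperidine ring moving out of its chair. In the chair, C1 on C3 is equatorial. The two minima are a chair and a twist-boat. The potential was fitted to ωB97M-V/def2-TZVPD. The ring's puckering amplitude goes from 0.54 Å in the chair to 0.60 Å at the top of the barrier and to 0.79 Å in the twist-boat. The total of the bond angles around N6 moves from about 355° through 359° at the top of the barrier to about 350°. The zero is the starting minimum, with gas-phase electronic energy. The step requires a climb of 9.4 kcal/mol to the saddle point. One starting conformer stands behind the barrier. The second minimum sits 5.0 kcal/mol above the first. That minimum has a return barrier of 4.4 kcal/mol. The step ends before the other chair, which was not computed.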